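`CC[C:3](C)=[N+:7]=[N-:5].C[C:6]#[C:4]CC#N`

Five atoms make up the ring in which the bonds change: C3, N7 and N5 of one molecule, C6 and C4 of the other. The reaction as drawn is `CC[C:3](C)=[N+:7]=[N-:5].C[C:6]#[C:4]CC#N>>CC[C@@:3]1(C)[N:7]=[N:5][C:6](C)=[C:4]1CC#N`. As drawn, from left to right, this step is a 1,3-dipolar cycloaddition of a diazo compound to an alkyne.

In the diazo compound, C3 carries a methyl and an ethyl group and is doubly bonded to N7, which bears the formal positive charge; the terminal nitrogen, N5, bears the formal negative charge. In the alkyne, C6 and C4 are joined by the triple bond. C6 carries a methyl group, and C4 carries a methylene group that links it to the cyano group. The drawing pairs the ends of the two molecules: C3 meets C4, and N5 meets C6. Two bonds form, C3-C4 and N5-C6. C3-N7 drops to a single bond, and C4-C6 drops to a double bond. The chain of C3, N7 and N5 and the pair of C6 and C4 make up the five-membered ring of the drawn product. The ethyl and methyl groups on C3, the methyl group on C6 and the methylene group on C4 all stand outside this ring. In the product, C3 holds four different substituents: ethyl, methyl, N7 and C4.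

The structures name the bonds, and they leave two matters open: the height of the barrier and the place of the transition state along the path. Energies are given in electronic energy at B3LYP-D3(BJ)/def2-SVP in the gas phase and a barrier is counted from the complex of the two partners, unless something else is named. Throughout, the charges are IAO charges and the bond orders are of Wiberg's kind, in the IAO basis.

The atoms to watch along the path are C3 and C4, and N5 and C6. 26% of the way along the stretch of the path in which the bonds change, the electronic energy at B3LYP-D3(BJ)/def2-SVP in the gas phase lies 14.9 kcal/mol above the complex of the two partners; C3-C4 measures 2.39 Å (bond order 0.20), N5-C6 measures 2.38 Å (0.18).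

Where does the transition state lie? The transition state is reached at 32% of the stretch of the path in which the bonds change.

How far have the bond changes come there? Judged by how far the bond changes have come at the transition state, 24% on average (under 40% early, over 60% late), the transition state is early; the per cent of the stretch says where it lies on the way, which is another measure.

How high is the barrier? The calculation finds a barrier of 15.3 kcal/mol at B3LYP-D3(BJ)/def2-SVP in the gas phase, in electronic energy, above the complex of the two partners. Beside it stands a barrier of 16.8 kcal/mol at ωB97M-V/def2-TZVP//B3LYP-D3(BJ)/def2-SVP in the gas phase, in electronic energy, above the complex of the two partners. The path has a single stage.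

The atoms to look at again are C3 and C4, and N5 and C6. 96% of the way along the stretch of the path in which the bonds change, the electronic energy at B3LYP-D3(BJ)/def2-SVP in the gas phase lies 35.3 kcal/mol below the complex of the two partners; C3-C4 measures 1.63 Å (bond order 0.93), N5-C6 measures 1.57 Å (0.97). The point at 96% of that stretch is not the path's end: its energy stands 15.7 kcal/mol above the minimum at the product end of the path. The calculation gives a -51.0 kcal/mol reaction energy at B3LYP-D3(BJ)/def2-SVP in the gas phase, in electronic energy, between the minima at the two ends of the path.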